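Bonds to make and bonds to break, every reacting atom with its label: `[BH3-:3][NH3+:7].COC[C:1](C)=[O:6]>>[BH2:3][NH2:7].COC[C@@H:1](C)[OH:6]`. The step drawn here, read from left to right, is a transfer of two hydrogens from an amine borane to a carbonyl group. Two bonds have to be made, H3-C1 and H7-O6, and two have to be broken, B3-H3 and H7-N7.

The hydrogens come from ammonia borane, `[BH3-:3][NH3+:7]`. Its boron B3 and its nitrogen N7 are joined by a single bond, each carries three hydrogens, and the drawing puts a formal minus charge on B3 and a formal plus charge on N7. Of those six hydrogens, two take part: H3 on boron and H7 on nitrogen. The other two on B3 and the other two on N7 stay where they are.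

The hydrogens go to methoxyacetone, `COC[C:1](C)=[O:6]`, a ketone. Its carbonyl carbon C1 is double-bonded to O6 and carries a methyl group and a methoxymethyl group. Neither C1 nor O6 bears a hydrogen here, and neither molecule contains a ring.

H3 passes from boron to carbon and H7 from nitrogen to oxygen, which puts the two hydrogens on the two atoms of the carbonyl group. C1-O6 drops to a single bond.

Two neutral molecules come out. One is a secondary alcohol, `COC[C@@H:1](C)[OH:6]`, with a new hydroxyl group made of O6 and the former H7; C1 now bears the former H3 and is a stereocentre, drawn as one hand. The other is aminoborane, `[BH2:3][NH2:7]`, with two hydrogens left on B3, two on N7, and no formal charge drawn.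

Geometries from B3LYP-D3(BJ)/def2-SVP; on them electronic energies in the gas phase, barriers from the complex of the two partners. Counted from the separated molecules this step's barrier at B3LYP-D3(BJ)/def2-SVP is 0.4 kcal/mol: the two first bind to a complex 13.2 kcal/mol below them, and it is from that complex that the climb to the saddle point starts; so the barriers here count from it. Keep basis-set superposition in mind: with a double-zeta basis, partners that sit close use each other's basis functions, so the complex and the saddle point both come out a few kcal/mol too low relative to the separated molecules. The barrier of this step: 13.6 kcal/mol at B3LYP-D3(BJ)/def2-SVP; 17.0 kcal/mol at ωB97M-V/def2-TZVP; the move, +3.4 kcal/mol. In its class, 155 steps computed alike, the same change comes to +3.4 kcal/mol in the median and to between +2.4 kcal/mol and +4.3 kcal/mol in eight of ten: this step lies inside that span. In eight of ten or more of these steps the class's median, added to the barrier at B3LYP-D3(BJ)/def2-SVP, gave the barrier at ωB97M-V/def2-TZVP to within 1.0 kcal/mol: on a next step of the class computed alike allow for that much. For this step the sum is 17.0 kcal/mol and the barrier at ωB97M-V/def2-TZVP 17.0 kcal/mol: 0.0 kcal/mol apart, within the allowance; with nothing added the two barriers lie 3.4 kcal/mol apart; this step is one of the 155 steps counted.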